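`C[Si](C)(C)/[CH:5]=[CH:7]/[CH2:6][B:3](Cl)Cl`

Both reactions share one skeleton: a three-carbon chain C5, C7, C6 with a dichloroboryl group on the methylene end C6 and a carbon-carbon double bond between C7 and C5, drawn here for the trimethylsilyl member: `C[Si](C)(C)/[CH:5]=[CH:7]/[CH2:6][B:3](Cl)Cl>>C[Si](C)(C)[C@H:5]([CH:7]=[CH2:6])[B:3](Cl)Cl`. The partner with the other group is `CCO/[CH:5]=[CH:7]/[CH2:6][B:3](Cl)Cl`, and it goes to `CCO[C@@H:5]([CH:7]=[CH2:6])[B:3](Cl)Cl`. In each reaction B3 shifts from C6 to C5 in the same step: B3-C5 forms, B3-C6 breaks, C6-C7 rises to a double bond and C7-C5 drops to a single bond. The two chlorine atoms stay on B3 throughout, and C6 ends as the terminal carbon of the new double bond.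

The one change is the group on C5: trimethylsilyl, attached through silicon, in one member, and ethoxy, attached through oxygen, in the other. The group sits directly on an atom that gains a bond, while C6, the atom that loses one, lies two bonds away along the chain. What does this exchange do to the barrier? What follows is electronic energy at ωB97M-V/def2-TZVP on geometries from B3LYP-D3(BJ)/def2-SVP in the gas phase, with each barrier counted from the reactant at its lowest located minimum, wherever nothing else is named. In the calculation, from the trimethylsilyl member to the ethoxy member the barrier in electronic energy above the reactant at its lowest located minimum at ωB97M-V/def2-TZVP//B3LYP-D3(BJ)/def2-SVP in the gas phase goes up by 8.0 kcal/mol, from 19.0 kcal/mol to 27.0 kcal/mol. For comparison, the barrier in electronic energy above the reactant at its lowest located minimum at B3LYP-D3(BJ)/def2-SVP in the gas phase for the ethoxy member, 28.6 kcal/mol, is higher than that for the trimethylsilyl member, 21.2 kcal/mol.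

Attention now turns to the two transition states, and by bond order is meant the Wiberg bond order in the IAO basis, by charge the IAO charge, at B3LYP-D3(BJ)/def2-SVP. The group stands on C5. The bond to ask about to begin with is B3-C5: how far has it come in each member? The share of its change in bond order that B3-C5 has made at the transition state of the ethoxy member, 70%, is larger than that at the transition state of the trimethylsilyl member, 58%. The other bond at boron is B3-C6, the one that breaks. The share of its change in bond order that B3-C6 has made at the transition state of the trimethylsilyl member, 43%, is smaller than that at the transition state of the ethoxy member, 52%. How do the two bonds stand against each other within each member? At the transition state of the trimethylsilyl member, B3-C6 is less advanced than B3-C5, and B3-C5 is further along than B3-C6 at the transition state of the ethoxy member. Where on the path does each saddle point lie? The transition state of the trimethylsilyl member is central, and the transition state of the ethoxy member is late.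

What charge sits on the reacting atoms? The atom that carries the varied group comes up for inspection here. The charge on C5 at the transition state of the trimethylsilyl member, -0.47 e, is more negative than that at the transition state of the ethoxy member, 0.00 e. At the two other reacting atoms, the charge on B3 at the transition state of the trimethylsilyl member, 0.14 e, is more positive than that at the transition state of the ethoxy member, 0.11 e, and the charge on C6 at the transition state of the trimethylsilyl member, -0.31 e, and that at the transition state of the ethoxy member, -0.29 e, are about the same.

Where does each step end? As computed, the reaction energy in electronic energy between the reactant and the product, each at its lowest located minimum at ωB97M-V/def2-TZVP//B3LYP-D3(BJ)/def2-SVP in the gas phase for the ethoxy member, 9.4 kcal/mol, is higher than that for the trimethylsilyl member, -4.9 kcal/mol.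

Does the barrier go along with the progress of B3-C5 at the transition state?

In this pair the lower barrier in electronic energy above the reactant at its lowest located minimum at ωB97M-V/def2-TZVP//B3LYP-D3(BJ)/def2-SVP in the gas phase goes with the smaller share of its change in bond order that B3-C5 has made at the transition state.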